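The forecaster could see the structures, the bonds that change, the level, the medium and what was asked; it could see no number from the calculation. The reaction as drawn is `[O:8]=[CH2:4].CC(N)[C:7](N)([OH:5])[CH2:3]C>>C[CH2:3][CH2:4][OH:8].CC(N)[C:7](N)=[O:5]`. Partner A is `C[CH2:3][C:7](N)([OH:5])C(C)N`, which bears H5, C3, O5 and C7, and partner B is `[CH2:4]=[O:8]`, which bears C4 and O8.

Start with what the drawing gives. In partner A, C7 carries an amino group, the hydroxyl group O5-H5 and an ethyl group attached through C3. Its fourth neighbour is a carbon with an amino group and a methyl group of its own. Partner B is a plain carbonyl, C4 double-bonded to O8. Two bonds form, C4-C3 and O8-H5, and two break, C7-C3 and O5-H5. C7-O5 rises to a double bond and C4-O8 drops to a single bond. The ethyl group moves from C7 to C4, and H5 moves from O5 to O8. The reacting atoms O5, H5, O8, C4, C3 and C7 form a ring of six.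

The forecaster reasoned that an alkyl group would travel poorly through a cyclic array like this because its carbon end had no lone pair. It reasoned that this carbon would have to reorganize both of its partial bonds at once. Three things should ease that cost. The forecaster thought that the lone pair of the nitrogen on C7 would feed the developing amide carbonyl and make C7-C3 willing to stretch. It assumed that partner B would be an easy target for C3 to approach at C4. It judged that the proton passing between two oxygens would be cheap. The forecaster concluded that these savings would pay back part of the cost of moving the alkyl group. The forecaster guessed a length for C4-C3 and a length for C7-C3 at the transition state. The forecaster concluded that the transition state would be central, with both key bonds part made and part broken.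

Now the calculation. For everything that follows, the level is ωB97M-V/def2-TZVP//B3LYP-D3(BJ)/def2-SVP in the gas phase and the energies are given in electronic energy, unless something else is named; a barrier is counted from the separated molecules. The first quantity is the balance of the two sides, and here the calculation has a reaction energy of -21.1 kcal/mol in electronic energy between the separate, relaxed molecules of the two sides at ωB97M-V/def2-TZVP//B3LYP-D3(BJ)/def2-SVP in the gas phase. The frontier orbitals of the two partners come next. The gap from the HOMO of partner B to the LUMO of partner A at B3LYP-D3(BJ)/def2-SVP, 8.6 eV, is larger than the gap from the HOMO of partner A to the LUMO of partner B at B3LYP-D3(BJ)/def2-SVP, 5.3 eV. Then comes the climb, taken apart into what each partner pays and what the two get back from each other. The 75.9 kcal/mol of electronic energy to distort partner A, the 5.1 kcal/mol of electronic energy to distort partner B and the electronic interaction energy of -29.7 kcal/mol between them add up to the barrier of 51.3 kcal/mol in electronic energy above the separated molecules at B3LYP-D3(BJ)/def2-SVP in the gas phase. The final figure for the climb is a barrier of 61.5 kcal/mol in electronic energy above the separated molecules at ωB97M-V/def2-TZVP//B3LYP-D3(BJ)/def2-SVP in the gas phase. The blind forecast of 42.0 kcal/mol for the barrier in electronic energy above the separated molecules at ωB97M-V/def2-TZVP//B3LYP-D3(BJ)/def2-SVP in the gas phase came out 19.5 kcal/mol too low.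

Now the geometry, beginning with the new carbon-carbon bond. The optimised structure has C4-C3 measuring 2.31 Å at the transition state, and the path ends with C4-C3 measuring 1.53 Å at the product end of the path. On this distance, the blind forecast of 2.25 Å for C4-C3 at the transition state came out 0.06 Å too short, which counts as a hit. The bond being given up starts from C7-C3 measuring 1.55 Å at the reactant end of the path and stands at C7-C3 measuring 2.33 Å at the transition state. The forecast of 2.10 Å for C7-C3 came out 0.23 Å too short.

What remains is the question of how far the bonds have come. Here charges are IAO charges and bond orders are Wiberg bond orders in the IAO basis, at B3LYP-D3(BJ)/def2-SVP. The path has a single stage. At the two carbon-oxygen bonds the structure shows a bond order of 1.19 for C7-O5 at the transition state and a bond order of 1.59 for C4-O8. For the new carbon-carbon bond and the one being given up, C4-C3 has covered 33% of the way to its product bond order, and C7-C3 has covered 62% of the way to its product bond order. On the proton's route, O8-H5 has covered 17% of the way to its product bond order, and O5-H5 has covered 17% of the way to its product bond order. On average the four forming and breaking bonds stand at 32% of their change in bond order. The blind forecast that the transition state would be central does not hold: this is an early transition state.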